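`[H]/N=C1/C(=C)[C@@:5]2(C)[CH-:2][N@@H+:3]12`

Which bonds among N3, C2 and C5 have to be made and broken in `[H]/N=C1/C(=C)[C@@:5]2(C)[CH-:2][N@@H+:3]12>>[H]/N=C1/C(=C)[C:5](C)=[CH:2][NH:3]1`? The class of this step gathers steps that start from one molecule, drawn from a public data set and recomputed alike, in each of which, as here, a carbon-nitrogen bond breaks and a carbon-carbon single bond becomes a double bond. For the class it counts which bonds change and which of them share an atom, nothing else in the molecule; no member has more than 10 non-hydrogen atoms.

Here N3-C5 breaks and C5-C2 rises to a double bond. No bond forms between atoms that were apart.

What is the reactant? It is a fused bicycle whose two rings share the N3-C5 bond. One is a three-membered ring of N3, C2 and C5. The other is a four-membered ring that runs from N3 through the imine carbon and the methylidene-bearing carbon to C5.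

What sits at these atoms? N3 carries a formal positive charge and four bonds: to C2, to C5, to the imine carbon and to one hydrogen. C2 carries a formal negative charge and one hydrogen. C5 bears a methyl group. The two charges stand on neighbouring atoms, and the molecule as a whole is neutral.

What is new in the product? One five-membered ring replaces the two rings, made up of N3, C2, C5, the methylidene-bearing carbon and the imine carbon. Both formal charges are gone: N3 is a neutral ring nitrogen with one hydrogen, and C2 is an alkene carbon with one hydrogen.

Both barriers are electronic energies in the gas phase, counted from the minimum at the reactant end of the path, on geometries from B3LYP-D3(BJ)/def2-SVP. This step's barrier reads 5.1 kcal/mol at B3LYP-D3(BJ)/def2-SVP and 6.5 kcal/mol at ωB97M-V/def2-TZVP, a move by +1.4 kcal/mol. That move has a median of +2.2 kcal/mol in its class (87 steps computed alike) and runs from +0.6 kcal/mol to +4.3 kcal/mol in eight of ten: this step lies inside that span. For a next step of this class computed alike, add the class's median to its barrier at B3LYP-D3(BJ)/def2-SVP and allow 2.1 kcal/mol either way for the barrier at ωB97M-V/def2-TZVP: in the class itself that held for eight of ten or more of the steps. Left as it stands, this step's 5.1 kcal/mol at B3LYP-D3(BJ)/def2-SVP lies 1.4 kcal/mol from its barrier at ωB97M-V/def2-TZVP; with the median added the sum reads 7.3 kcal/mol and misses by 0.8 kcal/mol: within the allowance. This step is itself among the 87 steps counted.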